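Begin at the reactant end of the path, where the drawing shows two separate molecules and the drawing alone can be trusted: `Clc1ccc([CH:4]=[N+:3]=[N-:1])cc1.CCOC[C:2]#[CH:8]>>CCOC[C:2]1=[CH:8][N:1]=[N:3][C@H:4]1c1ccc(Cl)cc1`. As drawn, from left to right, this step is a 1,3-dipolar cycloaddition of a diazo compound to an alkyne.

On the left, C4 carries one hydrogen and a benzene ring with a chlorine opposite the point of attachment. C4 is double-bonded to N3, which is double-bonded to the terminal N1. The formal charges are plus on N3 and minus on N1. In the other partner, C2 and C8 are joined by a triple bond; C8 is the terminal carbon with its hydrogen, and C2 holds the ethoxymethyl group.

Now check the right side atom by atom. Two bonds form, C4-C2 and N1-C8, and the drawn product holds a ring of five atoms: C2, C8, N1, N3 and C4. C4-N3 drops to a single bond. C2-C8 is drawn as a double bond on the right, and C8 keeps its hydrogen. The formal charges on N1 and N3 are gone from the drawing, and C4 now bears four different groups.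

Energies and distances lie outside any drawing, and each has to come from the calculation. Unless something else is named, an energy here is an electronic energy at B3LYP-D3(BJ)/def2-SVP in the gas phase and a barrier is counted from the complex of the two partners. The bond orders are of Wiberg's kind, in the IAO basis.

Where does the transition state lie? The transition state lies at 33% of the stretch of the path in which the bonds change. How high does it stand? The calculation gives a barrier of 17.1 kcal/mol at B3LYP-D3(BJ)/def2-SVP in the gas phase, in electronic energy, above the complex of the two partners. Beside it stands a barrier of 18.7 kcal/mol at ωB97M-V/def2-TZVP//B3LYP-D3(BJ)/def2-SVP in the gas phase, in electronic energy, above the complex of the two partners. Is a transition state in that place early or late, judged by the bonds themselves? Early or late is judged here by the bond orders: on average the two forming bonds have come 27% of their way at the transition state (early under 40%, late over 60%), which makes it early; the place on the way, in per cent of the stretch, is a second measure. Along the path the bonds change in one stage.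

Press on the forming bonds themselves, and keep to the labels. How far apart are C4 and C2, and N1 and C8, around the middle of the stretch? The point at 49% of the stretch of the path in which the bonds change has an electronic energy at B3LYP-D3(BJ)/def2-SVP in the gas phase of 12.4 kcal/mol above the complex of the two partners, with 2.05 Å for C4-C2 (bond order 0.53), 2.10 Å for N1-C8 (0.50). And what are C4-C2 and N1-C8 near the close of the stretch, in length and in bond order? The point at 98% of that stretch has an energy of -36.5 kcal/mol, with 1.55 Å for C4-C2 (bond order 0.96), 1.55 Å for N1-C8 (1.01). From the point at 98% of that stretch the energy has 7.4 kcal/mol yet to fall to the minimum at the product end of the path. The step as a whole has a reaction energy of -43.9 kcal/mol at B3LYP-D3(BJ)/def2-SVP in the gas phase, in electronic energy, between the minima at the two ends of the path.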